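The question is which bonds change in the step `c1cccc2c1[n+](c(N([C@H](C)C1CCCCC1)[C:7]([O:2][C:8](C)([CH3:1])C)=[O:9])n[n+]2[O-])[O-]>>c1(n[n+]([O-])c2ccccc2[n+]1[O-])N([C:7]([OH:9])=[O:2])[C@H](C)C1CCCCC1.C[C:8](C)=[CH2:1]`, what the transition state looks like, and how high the barrier is.

O9-H1 forms, O2-C8 breaks and C1-H1 breaks. C7-O9 becomes a single bond, C7-O2 becomes double and C8-C1 turns into a double bond, as the drawn structures show. The drawing shows a loss of isobutene from a tert-butyl carbamate.

The groups around these atoms can be read off the reactant. C7 is the carbonyl carbon: it carries O9 as its carbonyl oxygen, O2 as the oxygen that links it to C8, and a nitrogen. C8 is the quaternary carbon of the tert-butyl group, bonded to O2, to C1 and to two further methyl groups. H1 sits on C1, itself one of the three methyl carbons. In the reactant, C1 and O9 share no bond; they are linked through C8, O2 and C7. The nitrogen on C7 also carries a carbon bearing a methyl and a cyclohexyl group, and a carbon of a fused ring system in which two ring nitrogens each bear a positive formal charge and an oxygen with a negative one. No bond of these groups forms or breaks in the step.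

This leaves several open questions. How long is O2-C8 in the transition state? How far is H1 from C1, and how far from O9?

As a reference, the optimised reactant has O2-C8 measuring 1.47 Å at the start of the path and a C1-H1 distance of 1.09 Å at the reactant end of the path. The saddle point shows 1.42 Å for O9-H1 and 2.24 Å for O2-C8 and 1.24 Å for C1-H1. The reference for the new bond lies on the other side of the step, with O9-H1 measuring 0.98 Å at the product end of the path.

How far has each bond changed in that same picture? For this question, GFN2-xTB supplied the Wiberg bond orders. The three bonds drawn as forming or breaking carry a bond order of 0.26 for O9-H1 in the transition structure, a bond order of 0.17 for O2-C8 and a bond order of 0.55 for C1-H1. Among the bonds between heavy atoms, the saddle point has a bond order of 1.38 for C7-O9, a bond order of 1.49 for C7-O2 and a bond order of 1.38 for C8-C1.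

What remains is the energy: what is the barrier, and where does the step finish?

OrbMol v2 (a neural network potential) yielded both geometries and energies. The potential approximates ωB97M-V in def2-TZVPD. Every electronic energy carries a correction from a small network trained on similar steps at the potential's target DFT level. For the energies, gas-phase free energy (298 K, 1 atm, low modes treated after Grimme) is meant, measured from the path's first minimum. The step has a barrier that comes to 33.3 kcal/mol. Its balance is a reaction energy of 7.0 kcal/mol from the first minimum to the last, with the products together as one complex. A single initial conformer lies behind the barrier. Thermal terms come from the potential without the correction.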